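I start with what is drawn. The first partner is `OO[C:7]1([OH:2])C[CH2:5]1`. It has a ring of three carbons. C7 is one of them, and it carries two oxygen groups: the hydroxyl group made of O2 and H2, and a hydroperoxy group. C5 is a methylene carbon of the same ring, joined directly to C7. The second partner is `O=[C:6]=[O:8]`, with C6 between two oxygens, one of them O8.

The product is `O=[C:6]([OH:8])[CH2:5]C[C:7](OO)=[O:2]`. I compare the two sides. C5-C6 forms. O8-H2 forms. C5-C7 breaks, so the small ring opens. O2-H2 breaks. C7-O2 rises to a double bond. C6-O8 drops to a single bond. I count the reacting atoms around the loop: C7, C5, C6, O8, H2, O2. That makes a ring of six atoms at the transition state.

What would someone guess from the drawings alone? The forecaster reasoned that the second partner is a sluggish electrophile. It reasoned that C5 gets its electrons only from the breaking ring bond, so the climb should cost far more than a simple proton shift. The forecaster thought that opening the small ring would temper that cost. On timing, the forecaster expected the carbon skeleton to reorganise ahead of the proton. It pictured a carboxylate-like O8 that would pull H2 across afterwards. Within the proton's own move, it expected O2-H2 to loosen before O8-H2 completes, since O2 should be taking on carbonyl character by then. With skeleton and proton separated in time, the forecaster concluded that the path would run in two stages. It judged that the transition state should be central.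

Now I walk the path. I need conventions before any number. For the energies, what follows is electronic energy at B3LYP-D3(BJ)/def2-SVP in the gas phase wherever nothing else is named, with each barrier counted from the complex of the two partners. For the bonds, the bond orders are of Wiberg's kind, in the IAO basis.

Where is the top? The transition state comes at 39% of the stretch of the path in which the bonds change. I look at all four bonds there, the two carbon-carbon bonds beside the two bonds to H2: at 39% of the stretch of the path in which the bonds change the electronic energy at B3LYP-D3(BJ)/def2-SVP in the gas phase is 33.2 kcal/mol above the complex of the two partners, with C5-C6 at 1.99 Å (bond order 0.45), O8-H2 at 1.67 Å (0.14), C5-C7 at 1.92 Å (0.40), O2-H2 at 1.01 Å (0.70). As to the position, the blind forecast that the transition state would be central does not hold: judged by how far the bond changes have come, the transition state is early.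

How high is that, stated as a barrier? The calculation gives a barrier in electronic energy above the complex of the two partners at B3LYP-D3(BJ)/def2-SVP in the gas phase that comes to 33.2 kcal/mol. A second level on the same geometry yields a barrier in electronic energy above the complex of the two partners at ωB97M-V/def2-TZVP//B3LYP-D3(BJ)/def2-SVP in the gas phase that comes to 36.6 kcal/mol. On the height, then: the blind forecast of 35.0 kcal/mol for the barrier in electronic energy above the complex of the two partners at B3LYP-D3(BJ)/def2-SVP in the gas phase came out 1.8 kcal/mol too high, which counts as a hit.

Next question: which bonds move when? I take the ring bond against the proton's new bond, and along the path C5-C7 changes before O8-H2. For the new carbon-carbon bond, along the path O2-H2 lags behind C5-C6. I pin this down with the midpoints. C5-C7 reaches half of its change at 34% of the stretch of the path in which the bonds change, and C5-C6 reaches half of its change at 42% of that stretch. For the proton, O2-H2 reaches half of its change at 63% of that stretch, and O8-H2 reaches half of its change at 63% of that stretch. Regarding the proton's two bonds, the blind forecast that O2-H2 would change before O8-H2 along the path stays open: the calculation does not settle it. The forecast that the path would run in two stages does not hold: the path has a single stage.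

I finish at the product end. There I check where H2 sits and how wide the gap between C5 and C7 is: at 99% of the stretch of the path in which the bonds change the electronic energy at B3LYP-D3(BJ)/def2-SVP in the gas phase is 10.3 kcal/mol below the complex of the two partners, with C5-C6 at 1.57 Å (bond order 0.95), O8-H2 at 0.97 Å (0.78), C5-C7 at 2.30 Å (0.03), O2-H2 at 1.84 Å (0.06).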